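Notes to myself on this step: `Fc1cccc([N:1]=[N+:5]=[N-:9])c1.CC(=O)O[CH:6]=[CH2:2]>>CC(=O)O[C@H:6]1[N:1](c2cccc(F)c2)[N:5]=[N:9][CH2:2]1`. The forecaster thought that everything should happen in one transition state, with both carbon-nitrogen bonds forming there and the ring closing in a single move. As drawn, from left to right, this step is a 1,3-dipolar cycloaddition of an azide to an alkene. Partner A is `[N-:9]=[N+:5]=[N:1]c1cccc(F)c1`, which bears N1, N5 and N9, and partner B is `[CH2:2]=[CH:6]OC(C)=O`, which bears C2 and C6.

Reading the drawing first. In the product N1 carries the fluorinated aryl ring and is bonded to C6, the carbon with the acetate oxygen on it. N9 is bonded to C2, the methylene end of the old double bond. Two bonds form, N1-C6 and N9-C2. C6-C2 is double on the left and drops to a single bond in the ring, and N1-N5 drops to a single bond as well. The product ring has five atoms, three nitrogens and two carbons, with N5 and N9 joined by a double bond.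

Now the reasoning from the structures alone. The forecaster reasoned that the acetate oxygen should push electron density onto C2, which would make C2 the nucleophilic end of partner B. It also reasoned that the same oxygen could stabilize positive character at C6. The forecaster judged N9 to be the more electrophilic end of partner A. From this it expected N9-C2 to be the more advanced bond at the transition state, with N1-C6 trailing and clearly longer. So the forecaster pictured a clearly asynchronous transition state.

For the height of the climb, the forecaster argued that partner A would have to bend and that both partners should lose some conjugation. It also reasoned that two molecules joining should give up translational and rotational entropy, and that this would come on top of the enthalpic barrier. The forecaster judged partner B to be only a moderate activator, and it inferred its free-energy barrier from these costs. The forecaster reasoned that both bonds would still be far from their final lengths while the ring would be well on its way to forming. It concluded that the transition state would be central overall.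

Now the computed path. The path has a single stage. Energies next. The setting, unless another is named: free energy (harmonic, 1 atm), ωB97M-V/def2-TZVP//B3LYP-D3(BJ)/def2-SVP, the gas phase, with a barrier measured from the separated molecules. The calculation gives a 31.8 kcal/mol barrier above the separated molecules, in free energy (harmonic, 1 atm) at ωB97M-V/def2-TZVP//B3LYP-D3(BJ)/def2-SVP in the gas phase. The blind forecast of 30.0 kcal/mol for the barrier in free energy (harmonic, 1 atm) above the separated molecules at ωB97M-V/def2-TZVP//B3LYP-D3(BJ)/def2-SVP in the gas phase proved 1.8 kcal/mol too low, which counts as a hit. Across the whole step, the path arrives at a reaction energy that comes to -17.1 kcal/mol between the separate, relaxed molecules of the two sides, in free energy (harmonic, 1 atm) at ωB97M-V/def2-TZVP//B3LYP-D3(BJ)/def2-SVP in the gas phase.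

Back to the geometry of the saddle point. The optimised structure has N1-C6 measuring 2.20 Å at the transition state. The forecast of 2.40 Å for N1-C6 proved 0.20 Å too long. At the other end of the forming ring, the same structure has N9-C2 measuring 2.06 Å. The forecast of 2.10 Å for N9-C2 proved 0.04 Å too long, which counts as a hit. For comparison, the ring product has N1-C6 measuring 1.44 Å at the product end of the path and N9-C2 measuring 1.48 Å.

Electronic structure is the next thing to write down. For the frontier orbitals of the separate partners, the gap from the HOMO of partner B to the LUMO of partner A at B3LYP-D3(BJ)/def2-SVP, 5.6 eV, is smaller than the gap from the HOMO of partner A to the LUMO of partner B at B3LYP-D3(BJ)/def2-SVP, 6.1 eV. Before going on, a note on definitions: the charges are IAO charges and the bond orders are of Wiberg's kind, in the IAO basis, at B3LYP-D3(BJ)/def2-SVP. Between the partners, partner B has given up 0.10 e of charge at the transition state and partner A has taken up 0.10 e of charge at the transition state.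

Then the bonds themselves. The new links carry a bond order of 0.29 for N1-C6 at the transition state next to a bond order of 0.42 for N9-C2. Inside the old framework stand a bond order of 1.36 for N1-N5, a bond order of 1.49 for C6-C2 and a bond order of 2.09 for N9-N5. In terms of progress, N1-C6 has made 29% of its change in bond order, while N9-C2 has made 41% of its change in bond order. The two forming bonds have made 35% of their change in bond order on average, with a synchronicity of 0.82 at the transition state. As to where the saddle point sits on the path, the blind forecast that the transition state would be central does not hold: the transition state is early.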